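`COC(OC)/[CH:9]=[CH:3]/[CH2:2][CH2:4]/[CH:6]=[CH:5]/C`

C5-C9 has to be made and C4-C2 has to be broken in `COC(OC)/[CH:9]=[CH:3]/[CH2:2][CH2:4]/[CH:6]=[CH:5]/C>>COC(OC)[C@H:9]([C@H:5](C)[CH:6]=[CH2:4])[CH:3]=[CH2:2]`. As drawn, from left to right, this step is a Cope rearrangement.

The reactant is an open chain with no ring, and its six reacting carbons lie in line: C9, C3, C2, C4, C6, C5. C9 and C3 share one carbon-carbon double bond, and C6 and C5 share the other; both are drawn trans. Between these two double bonds stand two methylene groups, C2 and C4, joined by the single bond that has to go. At one end of the six, C9 carries a dimethoxymethyl group and one hydrogen. At the other end, C5 carries a methyl group and one hydrogen. C3 and C6 each carry one hydrogen and no substituent. The oxygens of the two methoxy groups lie outside the reacting atoms, and nothing in the molecule bears a formal charge.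

C5-C9 forms between the two substituted ends of the chain. C4-C2 breaks between the two methylene carbons. C6-C4 rises to a double bond, and C2-C3 rises to a double bond. C5-C6 drops to a single bond, and C3-C9 drops to a single bond. No hydrogen changes its carbon. At the saddle point, the reacting atoms form a ring of six atoms, a boat.

The product is new in its branching: C9 and C5 are now neighbouring stereocentres, each bearing a vinyl group, with C2 and C4 as the terminal methylene ends.

On geometries from B3LYP-D3(BJ)/def2-SVP throughout: electronic energies in the gas phase, with barriers from the reactant at its lowest located minimum. -5.6 kcal/mol: by so much this step's barrier moves from B3LYP/def2-SVP, 44.8 kcal/mol, to B3LYP-D3(BJ)/def2-SVP, 39.2 kcal/mol. The 506 steps of its class computed alike show -2.6 kcal/mol in the median for that change, eight of ten between -5.0 kcal/mol and -1.6 kcal/mol: this step lies under the lower end of that span. For a next step of this class computed alike: add the class's median to the barrier at B3LYP/def2-SVP and allow for 2.4 kcal/mol: so near the sum came to the barrier at B3LYP-D3(BJ)/def2-SVP in eight of ten or more of these steps. This step's own sum, 42.2 kcal/mol, misses its barrier at B3LYP-D3(BJ)/def2-SVP by 3.0 kcal/mol: more than the allowance.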